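`C[C:6]#[N+:9][O-:8].CC(=O)/[CH:1]=[CH:5]/C(F)(F)F>>CC(=O)[C@@H:1]1[O:8][N:9]=[C:6](C)[C@H:5]1C(F)(F)F`

`C[C:6]#[N+:9][O-:8].CC(=O)/[CH:1]=[CH:5]/Cl>>CC(=O)[C@H:1]1[O:8][N:9]=[C:6](C)[C@@H:5]1Cl`

As drawn, from left to right, either reaction is a 1,3-dipolar cycloaddition of a nitrile oxide to an alkene.

The trifluoromethyl member and the chloro member start from the same nitrile oxide: a methyl group on C6, a triple bond from C6 to N9, and N9 bonded to O8, with a formal plus charge on N9 and a formal minus charge on O8. Each alkene partner has an acetyl group on C1, and C1 is double-bonded to C5.

The bond changes are the same in both reactions. C6-C5 forms and O8-C1 forms, so the two ends of the nitrile oxide close onto the two ends of the alkene. C5-C1 drops to a single bond, and C6-N9 goes from a triple bond to a double bond. No bond comes apart.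

The one group that is changed sits on C5: a trifluoromethyl group in the trifluoromethyl member, a chlorine atom in the chloro member. That group stands directly on a reacting atom: C5 is the carbon that takes the new bond to C6.

Each product is a five-membered ring of O8, N9, C6, C5 and C1, with a double bond between N9 and C6. The two products differ only in what C5 carries.

The energies at both levels rest on the geometries optimised at B3LYP-D3(BJ)/def2-SVP; at 1.0 kcal/mol or less a gap counts as too close to call; every barrier below is an electronic energy in the gas phase; either member's barrier starts from the separated molecules.

The barriers at B3LYP/def2-SVP are 9.8 kcal/mol for the trifluoromethyl member and 13.6 kcal/mol for the chloro member: the trifluoromethyl member has the lower barrier, by 3.8 kcal/mol.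

For the trifluoromethyl member the barrier at B3LYP-D3(BJ)/def2-SVP is 2.2 kcal/mol, for the chloro member it is 6.1 kcal/mol: the two lie 3.9 kcal/mol apart, and the trifluoromethyl member has the lower barrier.

The trifluoromethyl member's barrier moves by -7.6 kcal/mol from B3LYP/def2-SVP to B3LYP-D3(BJ)/def2-SVP, the chloro member's by -7.5 kcal/mol; the gap, the chloro member's barrier less the trifluoromethyl member's, goes from +3.8 kcal/mol to +3.9 kcal/mol: a move of 0.1 kcal/mol.

Over 847 counted pairs, made of 938 reactions of this class, a gap moves by 0.5 kcal/mol in the median where a barrier moves by 7.7 kcal/mol (sizes alone), and by 1.1 kcal/mol or less in eight pairs of ten; where the gap is called at B3LYP/def2-SVP, in 450 pairs, the order holds at B3LYP-D3(BJ)/def2-SVP in 380, turns in 8 and is too close to call in 62; this pair is among those counted.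

Should a further pair of this class come up, carry the gap over from B3LYP/def2-SVP to B3LYP-D3(BJ)/def2-SVP unchanged and allow 1.1 kcal/mol, which covers eight cases of ten; a single barrier is another matter: its median move, 7.7 kcal/mol, is at least twice the gap's, 0.5 kcal/mol; how true either level is lies outside these numbers.

For this pair the gap's move is 0.1 kcal/mol: within the 1.1 kcal/mol that covers eight cases of ten; the order of the two holds, with the trifluoromethyl member the lower at B3LYP/def2-SVP as at B3LYP-D3(BJ)/def2-SVP.

How often such an estimate holds was counted on some computed cases of the class; for further cases it may hold less often.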